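A: `C[CH:4]([C:12](N)=O)[NH:8][NH:5]O>>C[CH-:4]/[NH+:8]=[N:5]/O.N[CH:12]=O` is the first reaction and `[H]/N=[C:11](\[N:9](N)N)[N:10](C)[C:13](=C)N>>C[N:10]=[C:11]=N.C=[C:13](N)[N:9](N)N` is the second reaction.

B: Take the amide that sheds formamide and the nitrogen shift that leaves a methyl-bearing chain of double bonds: how do their two barriers stand to each other in electronic energy, and how in free energy?

A: Start with the left side of the first reaction. The molecule is a short chain built on C4. C4 bears a methyl group, one hydrogen, the amide carbon C12 and the nitrogen N8. C12 carries a carbonyl oxygen and an amino group: a primary amide. N8 holds one hydrogen and is bonded onward to N5. N5 ends the chain, with a hydroxy group and the hydrogen H5 on it.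

B: Stay with H5 on N5.

A: N5-H5 breaks and C12-H5 forms, and H5 ends up on the amide carbon. In the same step C4-C12 breaks. The amide group leaves C4 and carries H5 away with it. That fragment is formamide: one carbon, C12, holding the carbonyl oxygen, the amino group and H5.

B: The fragment left at C4 carries formal charges in the drawing.

A: The right side shows a minus charge on C4 and a plus charge on N8, and the molecule as a whole stays neutral. The two nitrogens stand joined by a double bond. N8 keeps its hydrogen, N5 keeps its hydroxy group, and the methyl group stays on C4. One molecule has become two: formamide and a charged chain of two carbons, two nitrogens and an oxygen. Gone from the left side are the carbon-carbon link to the amide and the bond from nitrogen to H5. New on the right side are a bond from the carbonyl carbon to H5, a double bond between the nitrogens and the pair of charges.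

B: Now C11, at the centre of the second reaction.

A: C11 carries three nitrogens. One is doubly bonded to C11 and holds a single hydrogen. The next is N9, which bears two amino groups, a run of three nitrogens in all. The third is N10, which bears a methyl group and C13. C13 is the inner carbon of a terminal methylene double bond, and it holds an amino group of its own. The molecule has six nitrogen atoms and no oxygen, and the drawing puts no formal charge on any atom.

B: Follow the bonds around N10.

A: N10-C13 breaks, N9-C11 breaks and N9-C13 forms. N9 goes with its two amino groups from C11 over to C13, and C13 gives up N10 in exchange. N10-C11 rises to a double bond. The nitrogen with the single hydrogen stays doubly bonded to C11, and C11 ends with two double bonds, one to each of its remaining nitrogens. The methyl group stays on N10. The right side holds a small molecule of a methyl group, N10, C11 and that terminal nitrogen, and a second molecule in which C13 keeps its methylene end and its amino group and now carries N9.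

B: The amino groups on N9 keep their hydrogens in the drawing.

A: Every hydrogen of the second reaction stays on the atom that held it. Its changes run among carbon and nitrogen atoms alone, and both molecules on the right side are drawn without charges.

B: Set the amide group beside the methylene group and read off where the two drawings meet and part.

A: Each starts from one neutral molecule and ends as two molecules. In each, two bonds break and one bond forms. In the amide a whole carbon group departs from the chain and takes a hydrogen with it; in the nitrogen shift a nitrogen group moves to a neighbouring carbon, and the two fragments part at the nitrogen that held the methyl group. The amide carries oxygen and leaves a charged fragment on its right side, and the right side of the nitrogen shift is all neutral molecules of carbon, nitrogen and hydrogen. On the two drawings, in the first reaction a hydrogen is among the atoms whose bonds form or break, in the second reaction none is; both start from one molecule and end as more than one; the two are paired because their electronic barriers lie within 5.0 kcal/mol, their heavy atoms within three, they share no molecule and are not of one class.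

B: In the second reaction N9, C11, N10 and C13 are the reacting atoms, and at the transition state they form a ring of four atoms.

A: Each barrier is counted from the minimum at the reactant end of the path; all stand at ωB97M-V/def2-TZVP on geometries from B3LYP-D3(BJ)/def2-SVP in the gas phase. A frequency calculation at B3LYP-D3(BJ)/def2-SVP gives the zero-point and thermal terms; the temperature is 298.15 K. For the first reaction, in kcal/mol: 66.2 in electronic energy, 61.3 with zero-point energy, 61.5 as an enthalpy, 61.5 as a free energy (harmonic, 1 atm), 61.1 as a free energy (low modes after Grimme, 1 M). For the second reaction, in kcal/mol: 64.2 in electronic energy, 60.8 with zero-point energy, 60.8 as an enthalpy, 61.0 as a free energy (harmonic, 1 atm), 60.9 as a free energy (low modes after Grimme, 1 M).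

B: The left side of each drawing is a single neutral molecule with one methyl group.

A: A move of the standard state from 1 atm to 1 M changes neither free-energy barrier: one species goes in and one saddle point comes out in each reaction. The low modes' treatment after Grimme moves the first reaction's barrier by about -0.3 and the second's by about -0.1 kcal/mol in the last step, apart from the standard state. In electronic energy the first reaction's barrier is the higher by 2.0 kcal/mol; in free energy (low modes after Grimme, 1 M) the two lie within 1.0 kcal/mol of each other: the gap has closed to within that mark. Zero-point energy gives -1.5, the step to enthalpy +0.2, the step to free energy -0.2 and the last step -0.3 kcal/mol to the first reaction's barrier less the second's: in sum -1.8 kcal/mol, from +2.0 kcal/mol in electronic energy to +0.2 kcal/mol in free energy (low modes after Grimme, 1 M); a plus raises the first reaction's barrier against the second's. The largest of the four parts is that of zero-point energy; among pairs of this kind (a hydrogen at the changing bonds in one reaction alone; both from one molecule to more than one) drawn as this one is, computed alike, in which one step leads at all, it is that step in 81 of every 100. Zero-point energy shifts the first reaction's barrier by -4.9 and the second reaction's by -3.4 kcal/mol; 1.5 kcal/mol lies between the two steps, and the lower one is the first reaction's.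

B: N5-H5 breaks at the end of the nitrogen chain of the amide, on the nitrogen that also bears the hydroxy group.

A: In the calculation, the first reaction has nine modes above 2,500 cm-1 in the reactant and eight at the saddle point; the second has twelve and twelve; in both the first count equals the number of bonds to hydrogen atoms; in the first reaction one bond to hydrogen breaks, N5-H5, and one such mode is missing at the saddle point; in the second reaction none breaks and none is missing. For the amide and for the nitrogen shift, of the two zero-point steps the modes above 2,500 cm-1 give -4.9 in the first reaction and -0.7 kcal/mol in the second, 4.2 kcal/mol apart, the lower in the first reaction; all other modes together give 0.0 in the first and -2.7 kcal/mol in the second.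

B: The methyl group on C4 comes through the reaction as drawn, with its hydrogens in place.

A: With the amide and the nitrogen shift as our pair, as in 82 of 100 pairs of this kind, the reaction with a hydrogen among the atoms whose bonds form or break has the lower zero-point step; this share is counted over all pairs of the kind, and asks only which zero-point step is the lower. The modes above 2,500 cm-1 are the stretches of the bonds to hydrogen; in the first reaction the hydrogen whose bond breaks has no such stretch at the saddle point, and that stretch's zero-point energy comes off the barrier; the modes above 2,500 cm-1 put 4.2 kcal/mol between the two zero-point steps, and all other modes together take back 2.7 kcal/mol of it.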